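`c1c2c(ncc1)c(cn2Cc1ccc(-n2nccc2)cc1)C(=O)[NH:5][CH:1]1[C@@H:3]([OH:2])[CH2:8][CH2:9][CH2:7][C@@H:4]1[OH:6]`

The pyrrolopyridine core, the benzyl arm with its pyrazole, the amide link and the stereocentres at C3 and C4 stay the same on both sides of the step in `c1c2c(ncc1)c(cn2Cc1ccc(-n2nccc2)cc1)C(=O)[NH:5][CH:1]1[C@@H:3]([OH:2])[CH2:8][CH2:9][CH2:7][C@@H:4]1[OH:6]`. No bond forms or breaks: this is a cyclohexane ring passing out of its chair. The folding part runs C1-C4-C7-C9-C8-C3 and closes through the bond from C3 back to C1. The neural network potential OrbMol v2 provided the coordinates and energies. C1 carries N5, the amide nitrogen, whose carbonyl group leads to the pyrrole half of the fused core. The pyridine half of that core lies beyond it, and the pyrrole nitrogen bears a methylene group joined to a benzene ring, with the pyrazole attached through its own nitrogen at the opposite ring position. C3 and C4 flank C1, and each carries a hydroxyl group, O2 on C3 and O6 on C4. C7, C8 and C9 are ring methylene groups without substituents. The drawing leaves several matters open. Which chair does the ring occupy at the start, and where do N5, O2 and O6 point? What shape does the ring reach at the end of the step? How deep is its pucker at each of the three points? What energy separates the start from the top and from the end? The chair is the one in which N5 on C1 is equatorial, O6 on C4 is axial and O2 on C3 is equatorial. A chair with an axial group need not be the lower of the ring's two chairs. From the chair the ring passes to a twist-boat. The ring's puckering amplitude is 0.57 Å in the chair, 0.58 Å at the top and 0.79 Å in the twist-boat. The potential imitates ωB97M-V with def2-TZVPD. The energies below follow one path, from the chair through the saddle point to the twist-boat, while the amide arm and its fused core ride along on C1. The scale is gas-phase electronic energy, from the starting minimum. The ring makes a climb of 10.8 kcal/mol to the saddle point. A single starting conformer stands behind the barrier. The step ends 5.4 kcal/mol above its start, and a return barrier of 5.4 kcal/mol remains. Other ways out of this chair, and the other chair, were not computed.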